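Start at the reactant end of the path, with every bond still as drawn and nothing yet moved: `c1ccc([NH2+:9][BH3-:8])cc1.[CH2:7]=[O:2]>>c1ccc([NH:9][BH2:8])cc1.[CH3:7][OH:2]`.

As drawn, from left to right, this step is a transfer of two hydrogens from an amine borane to a carbonyl group.

Going through the left side atom by atom, for later me. The amine borane is `[BH3-:8][NH2+:9]c1ccccc1`. N9 carries four neighbours: the phenyl ring, B8, H9 and one further hydrogen, and as drawn it bears the formal positive charge. B8 carries N9, H8 and two further hydrogens, and it bears the formal negative charge. So the two hydrogens that will travel start on neighbouring atoms, one on nitrogen and one on boron, and those two atoms are joined to each other.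

The other molecule is formaldehyde, `[CH2:7]=[O:2]`. C7 holds two hydrogens and a double bond to O2, and O2 holds nothing else. There is no other group on either atom of the carbonyl.

Now the bookkeeping. Two bonds form: H9-O2 and H8-C7. Two bonds break: H9-N9 and B8-H8. H9 goes from nitrogen to oxygen, H8 goes from boron to carbon, and the two hydrogens end on neighbouring atoms again. C7-O2 drops to a single bond.

The right side, then. Formaldehyde has become methanol, `[CH3:7][OH:2]`, with H8 as the third hydrogen on C7 and H9 as the hydroxyl hydrogen on O2. The amine borane has become `[BH2:8][NH:9]c1ccccc1`. There N9 holds the phenyl ring, B8 and its one remaining hydrogen, B8 holds N9 and its two remaining hydrogens, and the formal charges on both atoms are gone. B8-N9 is drawn as a single bond on both sides of the arrow, and the phenyl ring stays on N9 from end to end, with none of its own bonds on the list of drawn changes.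

So four bonds to watch along the path, all of them to H9 or H8, at the four atoms N9, B8, C7 and O2.

A bond's progress is the share made of its change in Wiberg bond order from end to end of the path; the energies, electronic, in the gas phase, at B3LYP-D3(BJ)/def2-SVP, count from the complex of the two partners.

6.8 kcal/mol up to the saddle point, -25.6 kcal/mol from end to end of the path.

At the saddle point H9-O2 measures 1.41 Å (bond order 0.26), H8-C7 measures 1.41 Å (bond order 0.41), H9-N9 measures 1.12 Å (bond order 0.63) and B8-H8 measures 1.36 Å (bond order 0.54).

34%: so far, on the mean, the four forming and breaking bonds have come at the saddle point; over 235 steps of the class, computed alike, the median is 38%, and the middle eight tenths run from 34% to 40%: this step lies at the lower edge of that span, within a point of its end.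

Up to a reaction energy of -17.5 kcal/mol, their median, these steps make up the more downhill half, with saddle points at a median of 36%; the other half at 39%: in this class the bonds have come less far at the saddle points of the more downhill steps; this step is of the more downhill half.

Three classes computed alike, in the order of their median reaction energies, each with that median and with the median of how far the bonds have come at its saddle points: 3,936 steps of the kind a Diels-Alder reaction: -35.1 kcal/mol, 35%; this step's own class, 235 steps: -17.5 kcal/mol, 38%; 60 steps of the kind a four-centre elimination of a hydrogen halide: +14.1 kcal/mol, 50%.

Eight of ten or more of the steps of this step's class keep within 4 points of its median; allow for as much on a next step of the class; less far the more downhill that next step is.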